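Read as drawn, each reactant carries its distinguishing features on or next to the atoms that must react. One reactant, `[CH:2]#[N+:3][CH2-:7]`, is a three-atom chain. C2 carries one hydrogen and a triple bond to N3, N3 bears a formal positive charge, and C7 is a methylene end with a formal negative charge. Neither end of the chain carries a substituent. The other reactant, `O=[N+]([O-])/[CH:6]=[CH:9]/C1CC1`, is an alkene with one group on each carbon: C6 bears the nitro group and C9 bears the cyclopropyl group.

Two chain ends can meet two alkene carbons in two ways. Either way a five-membered ring results, with the nitro and cyclopropyl groups on neighbouring ring carbons. Path 2, `[CH:2]#[N+:3][CH2-:7].O=[N+]([O-])/[CH:6]=[CH:9]/C1CC1>>O=[N+]([O-])[C@H:6]1[CH2:7][N:3]=[CH:2][C@@H:9]1C1CC1`, forms C2-C9 and C7-C6. Path 1, `[CH:2]#[N+:3][CH2-:7].O=[N+]([O-])/[CH:6]=[CH:9]/C1CC1>>O=[N+]([O-])[C@@H:6]1[CH:2]=[N:3][CH2:7][C@H:9]1C1CC1`, forms C2-C6 and C7-C9. On each path C6-C9 drops to a single bond and C2-N3 drops to a double bond. In the drawn products, the ring double bond lies next to the carbon with the cyclopropyl group on path 2 and next to the carbon with the nitro group on path 1.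

From these structures the forecaster reasoned that the charge and the high-lying filled orbital of the chain would be concentrated on C7; it was probably mistaken about the orbital, which in a simple nitrile ylide like this one is usually largest on the nitrile carbon, C2. It reasoned that the nitro group would draw density out of the double bond. The forecaster thought that C6 would carry the developing negative charge and that C9 would be the electrophilic end. The forecaster reasoned that the filled orbital of the chain and the empty orbital of the alkene would govern the reaction. The forecaster argued that the most nucleophilic end should bond to the most electrophilic one, and that, on its premise about C7, this pairing would be C7 to C9 with C2 closing onto C6. The forecaster pictured the nitro group as stabilising the charge on C6 on path 1. On the same premise, path 2 would reverse this match, with the charge transfer poorly placed and no help from the nitro group for the leading bond. The forecaster expected that path 1 would have the lower barrier; it also guessed how large the gap would be.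

Now the two barriers. The level is ωB97M-V/def2-TZVP//B3LYP-D3(BJ)/def2-SVP in the gas phase and the energies are given in electronic energy, unless something else is named; a barrier is counted from the separated molecules. The blind forecast that path 1 would have the lower barrier does not hold: the barrier in electronic energy above the separated molecules at ωB97M-V/def2-TZVP//B3LYP-D3(BJ)/def2-SVP in the gas phase on path 1, 3.4 kcal/mol, is higher than that on path 2, 1.2 kcal/mol. On the size of the difference, the blind forecast of 3.0 kcal/mol for the gap by which path 1 would lie below the other, both barriers taken in electronic energy above the separated molecules at ωB97M-V/def2-TZVP//B3LYP-D3(BJ)/def2-SVP in the gas phase, came out 5.2 kcal/mol too large. Path 2 is favoured over path 1, of the paths computed, and the barrier in electronic energy above the separated molecules at ωB97M-V/def2-TZVP//B3LYP-D3(BJ)/def2-SVP in the gas phase of path 1 lies 2.2 kcal/mol above that of path 2.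

What do the two transition states look like? The charges are IAO charges and the bond orders are of Wiberg's kind, in the IAO basis, at B3LYP-D3(BJ)/def2-SVP. Along path 2, C2-C9 has covered 30% of the way to its product bond order at the transition state of path 2, and C7-C6 has covered 15% of the way to its product bond order. Along path 1, C2-C6 has covered 20% of the way to its product bond order at the transition state of path 1, and C7-C9 has covered 28% of the way to its product bond order. The transition state is early in both paths.

The chain carbons come next: the two paths are about the same in the charge on C2 and the charge on C7, all at the transition state. On the alkene carbons, path 2 has -0.18 e on C6 at the transition state of path 2 and -0.09 e on C9. Path 1 has -0.13 e on C6 at the transition state of path 1 and -0.13 e on C9.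

Beyond the transition states stand the two products, `O=[N+]([O-])[C@H]1CN=C[C@@H]1C1CC1` on path 2 and `O=[N+]([O-])[C@@H]1C=NC[C@H]1C1CC1` on path 1. The reaction energy in electronic energy between the separate, relaxed molecules of the two sides at ωB97M-V/def2-TZVP//B3LYP-D3(BJ)/def2-SVP in the gas phase on path 2, -75.0 kcal/mol, is lower than that on path 1, -73.6 kcal/mol. Finally, the barrier in electronic energy above the separated molecules at B3LYP-D3(BJ)/def2-SVP in the gas phase on path 2, -1.4 kcal/mol, is lower than that on path 1, 0.8 kcal/mol.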